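`O[N+:4]1=[C-:7][CH2:9]CN1`

The forecaster thought first of a hydrogen shift between neighbouring ring carbons. To the forecaster, the positive N4 and the negative C7 of the drawn reactant amounted to a carbene centre at C7 supported by the nitrogen next to it.

What do the drawings themselves say? The reactant is `O[N+:4]1=[C-:7][CH2:9]CN1`, a five-membered ring in which N4 bears a hydroxyl group and a formal positive charge, C7 bears a formal negative charge, and C9 is the ring carbon next to C7. The product is `O[N:4]1NC[CH:9]=[CH:7]1`. Between the two pictures C9-H9 breaks and C7-H9 forms. C7-C9 rises to a double bond, and N4-C7 drops to a single bond. The reacting atoms C7, C9 and H9 make a ring of three atoms at the saddle point.

How high did the forecaster expect the barrier to be? The forecaster reasoned that donation from N4 would fill the orbital on C7 that has to take up H9, and that this should push the barrier above that of an unsupported carbene. It thought the hydroxyl group on N4 would temper that effect somewhat.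

Where did it expect H9 to sit? The forecaster reasoned that a strong release of energy should pull the transition state toward the reactant. It held that a three-atom hydrogen shift would be compact all the same, so it guessed a central transition state. The breaking bond was expected to be a little shorter than the forming one.

What does the saddle point look like in the calculation? It shows C7-H9 at 1.27 Å and C9-H9 at 1.40 Å at the transition state. The guess that the breaking bond would be a little shorter than the forming one does not hold.

How far has each bond come? Here by bond order is meant the Wiberg bond order in the IAO basis, by charge the IAO charge, at B3LYP-D3(BJ)/def2-SVP on the data set's geometries. On the forming bond, C7-H9 stands at 54% of its change in bond order at the transition state, and on the breaking one, C9-H9 stands at 59% of its change in bond order. The two ring bonds beside them show a bond order of 1.48 for C7-C9 and a bond order of 1.24 for N4-C7.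

How are the energies counted? In this text barriers are counted from the reactant as the data set optimised it on its own; unless something else is named they are given in electronic energy, in the gas phase, at B3LYP-D3/TZVP. The energies are the RGD1 data set's own, at B3LYP-D3/TZVP; the set assigned the saddle point to this reaction with a trained classifier and reports no path followed from it at a DFT level; bond orders and charges are ours, at B3LYP-D3(BJ)/def2-SVP on the data set's geometries.

How high is the climb? The calculation gives a 40.4 kcal/mol barrier in electronic energy at B3LYP-D3/TZVP in the gas phase (above the reactant as the data set optimised it on its own).

What separates the two sides? The calculation gives a reaction energy of -23.4 kcal/mol in electronic energy at B3LYP-D3/TZVP in the gas phase (between the molecules of the two sides, each as the data set optimised it on its own).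

And the way back? For that direction the calculation gives a reverse barrier of 63.8 kcal/mol in electronic energy at B3LYP-D3/TZVP in the gas phase (above the product as the data set optimised it on its own).

What became of the guesses? On the barrier: the blind forecast of 23.0 kcal/mol for the barrier in electronic energy at B3LYP-D3/TZVP in the gas phase (above the reactant as the data set optimised it on its own) came out 17.4 kcal/mol too low.

On the forming bond: the blind forecast of 1.38 Å for C7-H9 at the transition state came out 0.11 Å too long, which counts as a hit.

On the breaking bond: the forecast of 1.30 Å for C9-H9 came out 0.10 Å too short, which counts as a hit.

On the character of the saddle point: the blind forecast that the transition state would be central holds: this is a central transition state.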